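How high is the barrier of the step `FC(F)(F)[C:5]([CH:8]=[C:2]=[O:4])=[O:1].FC(F)(F)[C:3]#[CH:7]>>FC(F)(F)[c:5]1[cH:8][c:2](=[O:4])[c:3](C(F)(F)F)[cH:7][o:1]1`, how long are the two forming bonds at its transition state, and what does that transition state look like? The forecaster saw the structures, the bonds that change, the level, the medium and the question. It saw no number of the calculation.

The step drawn here, read from left to right, is a [4+2] cycloaddition of an alpha-oxoketene with an alkyne to a 4H-pyran-4-one. Partner A is `[O:4]=[C:2]=[CH:8][C:5](=[O:1])C(F)(F)F`, which bears O1, C2, O4, C5 and C8, and partner B is `[CH:7]#[C:3]C(F)(F)F`, which bears C3 and C7. In partner A, C2 is the central carbon of the ketene unit and carries O4. C8 links C2 to C5, and C5 carries the carbonyl oxygen O1 and a trifluoromethyl group. In partner B, C3 carries the other trifluoromethyl group and C7 carries the terminal hydrogen of the triple bond. Two bonds form, O1-C7 and C2-C3, and no bond breaks. The product holds a six-membered ring, with one oxygen in the ring and a carbonyl group opposite that oxygen.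

The forecaster reasoned that the trifluoromethyl groups on C5 and C3 would draw density away from both partners. The forecaster thought that neither partner would then offer a high-lying filled orbital to the empty one of the other. It expected the alkyne to lose stabilisation on bending and the linear ketene to pay for its puckering. The forecaster concluded that these penalties and the cost of fixing two partners in place would set the barrier above their complex. The forecaster judged C2 to be the most electrophilic site and the one with the best overlap. It expected C2-C3 to be the shorter of the two forming bonds, and it expected O1-C7 to trail. The forecaster concluded from the barrier and the overall energy release that the transition state should be central.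

Now the calculation, with the geometry of the saddle point ahead of any energy. The path runs in one stage. The optimised saddle point has an O1-C7 distance of 2.10 Å at the transition state. The forecast of 2.35 Å for O1-C7 was 0.25 Å too long. The same structure has a C2-C3 distance of 2.18 Å. The forecast of 2.05 Å for C2-C3 was 0.13 Å too short, which counts as a hit. But the forecast that C2-C3 would be the shorter of the two forming bonds does not hold. The finished ring has an O1-C7 distance of 1.34 Å at the product end of the path and a C2-C3 distance of 1.48 Å.

What follows is free energy (harmonic, 1 M) at ωB97X-D/def2-TZVP on geometries from B3LYP-D3(BJ)/def2-SVP in the gas phase wherever nothing else is named, with each barrier counted from the complex of the two partners. The frontier orbitals of the two partners open the energetic account. Partner A has the HOMO of partner A at -7.9 eV at B3LYP-D3(BJ)/def2-SVP and the LUMO of partner A at -2.3 eV at B3LYP-D3(BJ)/def2-SVP. Partner B has the HOMO of partner B at -8.9 eV at B3LYP-D3(BJ)/def2-SVP and the LUMO of partner B at -0.3 eV at B3LYP-D3(BJ)/def2-SVP. The gap from the HOMO of partner A to the LUMO of partner B at B3LYP-D3(BJ)/def2-SVP, 7.6 eV, is larger than the gap from the HOMO of partner B to the LUMO of partner A at B3LYP-D3(BJ)/def2-SVP, 6.6 eV.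

Next comes the price of changing shape. The electronic distortion energy of partner A at B3LYP-D3(BJ)/def2-SVP in the gas phase, 12.6 kcal/mol, and that of partner B, 11.9 kcal/mol, are about the same. Against that price stands an electronic interaction energy of -10.8 kcal/mol between the two distorted partners at the transition state at B3LYP-D3(BJ)/def2-SVP in the gas phase. The step then has a barrier of 13.6 kcal/mol in electronic energy above the separated molecules at B3LYP-D3(BJ)/def2-SVP in the gas phase. For the question as posed, the step has a barrier of 31.5 kcal/mol in free energy (harmonic, 1 M) above the complex of the two partners at ωB97X-D/def2-TZVP//B3LYP-D3(BJ)/def2-SVP in the gas phase. The blind forecast of 30.0 kcal/mol for the barrier in free energy (harmonic, 1 M) above the complex of the two partners at ωB97X-D/def2-TZVP//B3LYP-D3(BJ)/def2-SVP in the gas phase was 1.5 kcal/mol too low, which counts as a hit. The whole step ends with a reaction energy of -45.2 kcal/mol in free energy (harmonic, 1 M) between the minima at the two ends of the path at ωB97X-D/def2-TZVP//B3LYP-D3(BJ)/def2-SVP in the gas phase.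

What remains is the look of the transition state. Bond orders are Wiberg bond orders in the IAO basis and charges are IAO charges, at B3LYP-D3(BJ)/def2-SVP. Between the partners, partner B has given up 0.05 e of charge at the transition state, and partner A has taken up 0.05 e of charge at the transition state. On the alkyne carbons, C7 carries a charge of -0.12 e on C7 at the reactant end of the path and a charge of 0.00 e on C7 at the transition state. C3 carries a charge of -0.10 e on C3 at the reactant end of the path and a charge of -0.18 e on C3 at the transition state. The bond order of O1-C7 at the transition state, 0.24, and that of C2-C3, 0.27, are about the same. The old triple bond has a C7-C3 bond order of 2.47 at the transition state, and the ketene carbonyl has an O4-C2 bond order of 2.06. O1-C7 has covered 21% of the way to its product bond order, and C2-C3 has covered 26% of the way to its product bond order. On average the two forming bonds stand at 24% of their change in bond order, alongside a synchronicity of 0.91 at the transition state. The blind forecast that the transition state would be central does not hold: the saddle point is early.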